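`CC[C:8](=[O:9])/[CH:5]=[CH:3]\[O:6][C:4](C)=O>>CC/[C:8]([O:9][C:4](C)=O)=[CH:5]/[CH:3]=[O:6]`

`C[C:4](=O)[O:6]/[CH:3]=[CH:5]\[C:8](c1ccncc1)=[O:9]>>C[C:4](=O)[O:9]/[C:8](c1ccncc1)=[CH:5]\[CH:3]=[O:6]`

One class holds both reactions shown: taken from left to right as drawn, either one is a 1,5-shift of an acyl group between the two oxygens of an enol ester of a 1,3-dicarbonyl compound.

A single change separates the two reactions: the group on C8 is ethyl in the ethyl member and 4-pyridyl in the 4-pyridyl member. On the left-hand side of each reaction stands a ketone with C8 as its carbonyl carbon and O9 as its carbonyl oxygen. C8 is joined to the alkene carbon C5, whose partner C3 carries O6, and O6 links C3 to C4, the carbonyl carbon of an acetate ester. On the right-hand side stands an isomer, an aldehyde with C3 as its carbonyl carbon and O6 as its oxygen, in which the alkene carbon C8 carries the acetate through O9. The right-hand side has a new bond, O9-C4, and O6-C4 is lost. C8-C5 rises to a double bond, and C3-O6 rises to a double bond. O9-C8 drops to a single bond, and C5-C3 drops to a single bond. On both sides the changed group sits directly on C8, an atom whose bonds change. C4 stands four bonds from C8 on the left-hand side, through C5, C3 and O6, and two bonds from C8 on the right-hand side, through O9.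

One definition serves both members: right-hand side less left-hand side, taken between the reactant and the product, each at its lowest located minimum; the structures of reactants and products were optimised once, at B3LYP-D3(BJ)/def2-SVP, and their harmonic frequencies come from that level too; neither the level nor the medium changes: each number is a reaction energy at B3LYP-D3(BJ)/def2-SVP in the gas phase; reaction energies are ranked with their signs, the more negative being the lower, and not ranked at 1.0 kcal/mol or less apart; in the free energies the temperature is 298.15 K and each molecule is an ideal gas at 1 atm.

For the reaction energy in electronic energy the calculation returns 2.8 kcal/mol for the ethyl member and 1.2 kcal/mol for the 4-pyridyl member; the two differ by 1.6 kcal/mol, with the 4-pyridyl member the lower.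

The ethyl member has a reaction energy of 3.3 kcal/mol in free energy, the 4-pyridyl member one of 1.9 kcal/mol; the difference comes to 1.4 kcal/mol, and the lower value belongs to the 4-pyridyl member.

Run the 4-pyridyl member's reaction forwards and the ethyl member's backwards, on paper: the energy of that exchange is the 4-pyridyl member's reaction energy less the ethyl member's.

The step from electronic energy to free energy changes the reaction energy of the ethyl member by +0.5 kcal/mol and that of the 4-pyridyl member by +0.7 kcal/mol; with its sign, the difference is -1.6 kcal/mol before and -1.4 kcal/mol after the change, 0.2 kcal/mol apart.

For 294 pairs from 224 reactions of the class, the median sizes are 0.4 kcal/mol for the shift of a reaction energy and 0.4 kcal/mol for the change of a difference; in eight pairs out of ten the change stays at 0.8 kcal/mol or less; for the 76 pairs that can be ranked in electronic energy, the ranking in free energy is the same in 54, reversed in none and too close to call in 22; that count includes this pair.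

For a pair of the class that was not counted, carry the difference in electronic energy over unchanged; eight times out of ten the difference in free energy lies within 0.8 kcal/mol of that; of the 76 ranked pairs the ranking survives in 54; single reaction energies are shifted no more than differences in this class: 0.4 kcal/mol against 0.4 kcal/mol in the median; the 0.8 kcal/mol reflects how the differences scatter, not how accurate the harmonic treatment is.

The rule, applied to this pair, misses by 0.2 kcal/mol, within the 0.8 kcal/mol allowed; in electronic energy as in free energy, the lower reaction energy belongs to the 4-pyridyl member.

How often such an estimate holds was counted on some computed cases of the class; for further cases it may hold less often.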